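Which bonds have to be made and broken in `C[C:4](Br)=[CH2:8].FC(F)(F)[C:6](=[O:3])[O:1][OH:9]>>C[C@@:4]1(Br)[CH2:8][O:9]1.FC(F)(F)[C:6]([OH:3])=[O:1]`, and what barrier does the step have?

The step drawn here, read from left to right, is an epoxidation of an alkene by a peracid (the Prilezhaev reaction).

Three new bonds have to be made, C8-O9, C4-O9 and H9-O3, and two existing ones have to be broken, O9-H9 and O9-O1. Three further bonds stay in place and change their order: C8-C4 drops to a single bond, C6-O3 drops to a single bond, and O1-C6 rises to a double bond.

Now look at the two molecules that carry these atoms. The alkene, `[CH2:8]=[C:4](C)Br`, has three carbons. C8 is its methylene end, with two hydrogens on it. C4 is the other alkene carbon, and it bears a methyl group and a bromine atom. Neither of these two groups has a bond that changes in this step.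

The peracid, `[O:3]=[C:6]([O:1][OH:9])C(F)(F)F`, has its carbonyl carbon at C6, and C6 bears a trifluoromethyl group, whose bonds also stay as drawn. C6 has a double bond to O3 and a single bond to O1. From O1 a peroxide chain runs on: O1 is bonded to O9, and O9 holds H9. O9 is the outer oxygen of that chain, and it is the atom that leaves the peracid for the alkene.

What is new in the epoxide `C[C@@:4]1(Br)[CH2:8][O:9]1` is a three-membered ring of C4, C8 and O9, and C4 now bears the methyl group, the bromine atom and two ring bonds. The other product is trifluoroacetic acid, `[O:1]=[C:6]([OH:3])C(F)(F)F`, with the former H9 now on O3.

Geometries from B3LYP-D3(BJ)/def2-SVP; on them electronic energies in the gas phase, barriers from the separated molecules. Between M06-2X/def2-TZVP and ωB97M-V/def2-TZVP this step's barrier moves by -3.4 kcal/mol: from 23.7 kcal/mol to 20.3 kcal/mol. Its class, 176 steps computed alike, has a median of -3.9 kcal/mol for that change, with eight of ten from -4.4 kcal/mol to -3.1 kcal/mol: this step lies inside that span. The barrier at M06-2X/def2-TZVP with the class's median added came within 0.8 kcal/mol of the barrier at ωB97M-V/def2-TZVP in eight of ten or more of these steps: allow for as much on a next step of the class. This step's own sum, 19.8 kcal/mol, misses its barrier at ωB97M-V/def2-TZVP by 0.5 kcal/mol: within the allowance; without the median added the miss is 3.4 kcal/mol; this step is itself among the 176 steps counted.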